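What changes in this cycloaddition when a difluoromethyl group becomes a trifluoromethyl group? Let us put the difluoromethyl member on the board: `C1C[N+:5]([O-:3])=[CH:6]C1.C[C:4](C)=[CH:8]C(F)F>>C[C:4]1(C)[C@@H:6]2CCC[N:5]2[O:3][C@@H:8]1C(F)F`. The dipole `[O-:3][N+:5]1=[CH:6]CCC1` brings O3, N5 and C6, and the alkene `C[C:4](C)=[CH:8]C(F)F` brings C4 and C8. C4 carries two methyl groups, and C8 carries one hydrogen and the group we vary. The trifluoromethyl member keeps the dipole and takes the alkene `C[C:4](C)=[CH:8]C(F)(F)F` as its partner. Two bonds form, C6-C4 and O3-C8, and C4-C8 and C6-N5 each drop to a single bond.

Where does our change sit? It stands directly on C8, one end of the new bond O3-C8, and C4, the neighbouring atom, is one end of the new bond C6-C4. One atom of the group differs: a hydrogen in one member is a fluorine in the other. Three things are open for us. How high is the barrier in each member? Does the change reach both new bonds, or only the one at C8? What happens to the charge on C8 itself?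

Before we write any energy on the board, one convention: unless the sentence names something else, read every energy as electronic energy at ωB97M-V/def2-TZVP on geometries from B3LYP-D3(BJ)/def2-SVP in the gas phase and every barrier as measured from the separated molecules. The difluoromethyl side of the board shows a barrier for the difluoromethyl member of 14.5 kcal/mol in electronic energy above the separated molecules at ωB97M-V/def2-TZVP//B3LYP-D3(BJ)/def2-SVP in the gas phase, and the trifluoromethyl side shows a barrier for the trifluoromethyl member of 15.5 kcal/mol in electronic energy above the separated molecules at ωB97M-V/def2-TZVP//B3LYP-D3(BJ)/def2-SVP in the gas phase. Set side by side, the barrier in electronic energy above the separated molecules at ωB97M-V/def2-TZVP//B3LYP-D3(BJ)/def2-SVP in the gas phase of the difluoromethyl member lies 1.1 kcal/mol below that of the trifluoromethyl member.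

Now the saddle points. The difluoromethyl member has an endo transition state, with the difluoromethyl group as reference, and the trifluoromethyl member has an endo transition state, with the trifluoromethyl group as reference. Before we read atoms and bonds there, a word on terms: charges are IAO charges and bond orders are Wiberg bond orders in the IAO basis, at B3LYP-D3(BJ)/def2-SVP. We begin at C8, where the group sits: the charge on C8 at the transition state of the trifluoromethyl member, -0.14 e, is more negative than that at the transition state of the difluoromethyl member, -0.11 e. Next, the two new bonds and the atoms at their ends: the two members are about the same in the C6-C4 distance, the O3-C8 distance, the charge on C6, the charge on O3 and the charge on C4, all at the transition state. On the position of the saddle point along the path, the transition state is central in both members.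

The ring then stands closed in `CC1(C)[C@@H](C(F)F)ON2CCC[C@H]21` and `CC1(C)[C@H]2CCCN2O[C@H]1C(F)(F)F`. For where the step ends, the reaction energy in electronic energy between the separate, relaxed molecules of the two sides at ωB97M-V/def2-TZVP//B3LYP-D3(BJ)/def2-SVP in the gas phase for the difluoromethyl member, -31.3 kcal/mol, is lower than that for the trifluoromethyl member, -29.7 kcal/mol. Lastly, the barriers once more: the barrier in electronic energy above the separated molecules at B3LYP-D3(BJ)/def2-SVP in the gas phase for the trifluoromethyl member, 8.8 kcal/mol, and that for the difluoromethyl member, 7.9 kcal/mol, are about the same.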